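Look at the groups on the reacting carbons in `C[c:2]1[n:5][n:4][cH:1][n:6][n:9]1.C/[CH:3]=[CH:7]/[N+](=O)[O-]>>C[C@@:2]12[N:5]=[N:4][C@@H:1]([N:6]=[N:9]1)[C@@H:3](C)[C@@H:7]2[N+](=O)[O-]`. The ring partner is a six-membered ring of two carbons and four nitrogens, with a methyl group on C2 and a hydrogen on C1. These two carbons stand opposite each other in the ring, with N5 and N4 on one side and N9 and N6 on the other. The alkene partner carries a methyl group on C3 and a nitro group on C7, trans as drawn.

As drawn, from left to right, this step is a Diels-Alder reaction of an azine with an alkene.

Reading across the arrow, two bonds form, C2-C7 and C1-C3. The methyl-bearing ring carbon therefore ends up on the carbon with the nitro group, and the ring carbon with the hydrogen ends up on the carbon with the methyl group. C7-C3 drops to a single bond, as do C2-N5, C2-N9, N4-C1 and N6-C1. N5-N4 rises to a double bond, and N9-N6 does as well. In the product, C2 and C1 are linked three ways: through N5-N4, through N9-N6 and through C7-C3.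

The saddle point and the minima on both sides were optimised at B3LYP-D3(BJ)/def2-SVP in gas phase. Every other level here is a single point on those structures. How high is the barrier for this step? What does each of the other levels give for it? And what reaction energy goes with each level?

What follows is electronic energy at B3LYP-D3(BJ)/def2-SVP in the gas phase wherever nothing else is named, with each barrier counted from the separated molecules. On that footing the step has a barrier of 12.7 kcal/mol in electronic energy above the separated molecules at B3LYP-D3(BJ)/def2-SVP in the gas phase. One single point on the same structures comes to a barrier of 23.6 kcal/mol in electronic energy above the separated molecules at B3LYP/6-31G(d)//B3LYP-D3(BJ)/def2-SVP in the gas phase. Another shows a barrier of 13.8 kcal/mol in electronic energy above the separated molecules at M06-2X/6-311+G(d,p)//B3LYP-D3(BJ)/def2-SVP in the gas phase. A further one brings a barrier of 15.9 kcal/mol in electronic energy above the separated molecules at ωB97X-D/def2-SVP//B3LYP-D3(BJ)/def2-SVP in the gas phase.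

Now the reaction energies, taken in the same order. The starting figure is a reaction energy of -18.1 kcal/mol in electronic energy between the separate, relaxed molecules of the two sides at B3LYP-D3(BJ)/def2-SVP in the gas phase. The first single point gives a reaction energy of -8.2 kcal/mol in electronic energy between the separate, relaxed molecules of the two sides at B3LYP/6-31G(d)//B3LYP-D3(BJ)/def2-SVP in the gas phase. Next comes a reaction energy of -22.1 kcal/mol in electronic energy between the separate, relaxed molecules of the two sides at M06-2X/6-311+G(d,p)//B3LYP-D3(BJ)/def2-SVP in the gas phase. The remaining one shows a reaction energy of -22.8 kcal/mol in electronic energy between the separate, relaxed molecules of the two sides at ωB97X-D/def2-SVP//B3LYP-D3(BJ)/def2-SVP in the gas phase.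

Now each barrier against the level that supplied the structures. Going from B3LYP-D3(BJ)/def2-SVP to B3LYP/6-31G(d)//B3LYP-D3(BJ)/def2-SVP, in electronic energy in the gas phase, raises the barrier, counted from the separated molecules, by 10.9 kcal/mol. Then, going from B3LYP-D3(BJ)/def2-SVP to M06-2X/6-311+G(d,p)//B3LYP-D3(BJ)/def2-SVP, in electronic energy in the gas phase, raises the barrier, counted from the separated molecules, by 1.1 kcal/mol. Finally, going from B3LYP-D3(BJ)/def2-SVP to ωB97X-D/def2-SVP//B3LYP-D3(BJ)/def2-SVP, in electronic energy in the gas phase, raises the barrier, counted from the separated molecules, by 3.1 kcal/mol.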